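How high is the barrier when the halves of this molecule turn against each other? Begin with the drawing: `c1c(c[c:7]([CH3:6])[c:5]([n:9]1)-[c:4]1[c:3]([CH3:8])nn2c(N(CCC)CCC)cc(C)[n:2][c:1]12)O`. The bond that turns is C4-C5, which joins the five-membered ring of a fused bicycle to a pyridine ring. That five-membered ring shares C1 with a six-membered ring holding N2, a methyl group and a dipropylamino group, and the pyridine ring also bears a hydroxy group. No bond forms or breaks here, and start and end are drawn alike. What kind of motion are you looking at? The motion is a biaryl-type turn through the plane. Next to the axis, C1 belongs to a fused ring, C3 bears a methyl group, C7 bears a methyl group and N9 is bare. Going through the plane brings C1 past N9 and C3 past C7. The neural network potential OrbMol v2 gave energies and coordinates.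

A forecaster studied this drawing and reasoned from the flat form to be crossed. The forecaster saw the methyl groups on C3 and C7 pointing straight at each other, with H8 and H6 colliding, while the lone pairs on N9 and N2 sat on the same side and repelled each other. This looked like the worse of the flat arrangements, since the other one paired each methyl group with a nitrogen lone pair. Against that, the forecaster reckoned that the five-membered ring splayed its substituents outward, easing the clash relative to a biaryl of two six-membered rings, and that bond and ring angles could bend as well. The forecaster therefore settled on a substantial barrier that did not lock the axis. For the start, the forecaster pictured strong twisting, as the methyl pair and the nitrogen pair both disfavoured planarity and only weak conjugation across the bond pulled the other way. The compact N9, the forecaster judged, let the rings stop somewhat short of perpendicular.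

What did the calculation find? Values are gas-phase electronic energy, measured from the starting minimum, unless said otherwise. The turn costs a 17.6 kcal/mol barrier in electronic energy. One starting conformer lies behind the barrier. The guess of 14.0 kcal/mol for the barrier in electronic energy turned out 3.6 kcal/mol too low. Your second figure is 18.8 kcal/mol as the free energy of activation at 298 K (low modes after Grimme). What of the two ends? The end minus the start is 0.2 kcal/mol in electronic energy, too little to call one the lower. In free energy at 298 K the end lies at 0.2 kcal/mol against the start. The potential approximates ωB97M-V/def2-TZVPD.

Now follow the geometry along the path. What happens at the axis? The twist about C4-C5 goes from about 50° through 0° at the saddle to about 50°. The forecast of 65° for the twist at the start was about 15° too wide. The torsion C1-C4-C5-C7 is 180° in the transition state. Then watch the atoms as they pass each other. Where C1 passes N9, the nearest approach is N2···N9 at 2.71 Å. At the saddle point, where C3 meets C7, H8···H6 is down to 2.01 Å. How does the framework around the axis give way? At the saddle point the angle C1-C4-C5 comes to 122°; it is 128° in the form it leaves and 129° in the form it reaches. C4-C5 runs from 1.47 Å in the form it leaves to 1.50 Å at the saddle and to 1.47 Å in the form it reaches. Only this passage was computed, not the one that brings C1 past C7.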